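Start with the drawing: `C[C:4](=[CH2:5])[C:9](F)=[CH2:3].C/[N:8]=[CH:6]/C1CC1>>C[C:4]1=[C:9](F)[CH2:3][N:8](C)[C@H:6](C2CC2)[CH2:5]1`. On the four-carbon side, C3 and C5 are methylene ends, C4 carries a methyl group and C9 carries a fluorine. On the other partner, N8 carries a methyl group, and C6 carries a cyclopropyl group and one hydrogen. Two bonds form, C5-C6 and C3-N8. C6-N8 drops to a single bond, C5-C4 and C9-C3 each drop to a single bond, and C4-C9 rises to a double bond. The product holds a six-membered ring with N8 in it. The step drawn here, read from left to right, is a hetero-Diels-Alder reaction of a diene with a heterodienophile. The transition state studied here is endo, and its reacting atoms form a ring of six atoms.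

The forecaster reasoned that the methyl group and the fluorine would leave the diene only mildly activated. It thought the imine a poor partner too, with nothing on it to lower its accepting orbital. The forecaster expected the imine nitrogen to take part less willingly than a carbon would. It also expected some cost from bringing the diene into the s-cis form. The forecaster concluded that the barrier would sit somewhat above a typical all-carbon case. For the reaction energy, the forecaster reasoned that two sigma bonds replacing two pi bonds should be strongly favourable. It expected the new ring and the lost conjugation between the diene halves to temper that gain. The forecaster concluded that the step should still run clearly downhill.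

Now the energies, under one convention: the level is ωB97M-V/def2-TZVP//B3LYP-D3(BJ)/def2-SVP in the gas phase, the energies are given in electronic energy and a barrier is counted from the separated molecules, unless something else is named. The calculation finds a barrier that comes to 30.2 kcal/mol in electronic energy above the separated molecules at ωB97M-V/def2-TZVP//B3LYP-D3(BJ)/def2-SVP in the gas phase. The blind forecast of 27.0 kcal/mol for the barrier in electronic energy above the separated molecules at ωB97M-V/def2-TZVP//B3LYP-D3(BJ)/def2-SVP in the gas phase came out 3.2 kcal/mol too low.

Zero-point energy is the vibrational energy a molecule keeps even in its lowest state. With that term included, the saddle point shows a barrier that comes to 31.6 kcal/mol in electronic energy with zero-point energy above the separated molecules at ωB97M-V/def2-TZVP//B3LYP-D3(BJ)/def2-SVP in the gas phase. Enthalpy comes next, with a barrier that comes to 30.9 kcal/mol in enthalpy above the separated molecules at ωB97M-V/def2-TZVP//B3LYP-D3(BJ)/def2-SVP in the gas phase. Moving to free energy, the step has a barrier that comes to 45.3 kcal/mol in free energy (harmonic, 1 atm) above the separated molecules at ωB97M-V/def2-TZVP//B3LYP-D3(BJ)/def2-SVP in the gas phase. The treatment of the low modes is the next choice, and it gives a barrier that comes to 45.5 kcal/mol in free energy (low modes after Grimme, 1 atm) above the separated molecules at ωB97M-V/def2-TZVP//B3LYP-D3(BJ)/def2-SVP in the gas phase. Switching the standard state, the harmonic treatment shows a barrier that comes to 43.4 kcal/mol in free energy (harmonic, 1 M) above the separated molecules at ωB97M-V/def2-TZVP//B3LYP-D3(BJ)/def2-SVP in the gas phase. The low-mode treatment at that standard state shows a barrier that comes to 43.6 kcal/mol in free energy (low modes after Grimme, 1 M) above the separated molecules at ωB97M-V/def2-TZVP//B3LYP-D3(BJ)/def2-SVP in the gas phase.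

Now where the step leads. The path ends with a -29.2 kcal/mol reaction energy in electronic energy between the minima at the two ends of the path at ωB97M-V/def2-TZVP//B3LYP-D3(BJ)/def2-SVP in the gas phase. The same two minima show a -27.8 kcal/mol reaction energy in electronic energy between the minima at the two ends of the path at B3LYP-D3(BJ)/def2-SVP in the gas phase. The two sides also show a -31.4 kcal/mol reaction energy in electronic energy between the separate, relaxed molecules of the two sides at ωB97M-V/def2-TZVP//B3LYP-D3(BJ)/def2-SVP in the gas phase. The blind forecast of -28.0 kcal/mol for the reaction energy in electronic energy between the separate, relaxed molecules of the two sides at ωB97M-V/def2-TZVP//B3LYP-D3(BJ)/def2-SVP in the gas phase came out 3.4 kcal/mol too high.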